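Which bonds have to be made and broken in `C[CH2:6][OH:5].CCC[CH:2]=[O:9]>>C[CH:6]=[O:5].CCC[CH2:2][OH:9]`, and what sits at the reacting atoms?

As drawn, from left to right, this step is an uncatalysed transfer of two hydrogens from an alcohol to a carbonyl group.

H6-C6 and O5-H5 break, and H6-C2 and H5-O9 form. The alcohol is ethanol: C6 carries a methyl group, O5 and two hydrogens, H6 among them, and O5 carries H5. The carbonyl partner is butanal: C2 carries a propyl chain and one hydrogen and is double-bonded to O9. C6-O5 rises to a double bond, and the ethanol becomes acetaldehyde, whose C6 carries a methyl group and one hydrogen. C2-O9 drops to a single bond, and the butanal becomes butanol, in which C2 carries two hydrogens, the former H6 among them, and O9 carries the former H5.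

Nothing was optimised in a solvent model: the gas-phase geometries are kept, and the energy in such a model is computed on them as they are; a barrier is counted from the separated molecules; one level serves throughout, B3LYP-D3(BJ)/def2-SVP, and the energies are electronic. The barrier of this step is 20.6 kcal/mol in the gas phase, 21.7 kcal/mol in a conductor-like polarizable continuum model of toluene: the change of medium shifts the barrier by +1.1 kcal/mol. With 249 steps of this class counted, the shifts centre on a median of +1.4 kcal/mol, with eight of ten inside +1.0 kcal/mol to +1.7 kcal/mol; this step belongs to those counted and lies within that span. With a further step of the class in view, the estimate of the barrier in the conductor-like model of toluene is the value in the gas phase plus 1.4 kcal/mol, in most cases within 0.4 kcal/mol (so far does the span reach from its median); no error of a continuum model is in that margin, only the spread of the shift. Worked through for this step, 20.6 kcal/mol plus 1.4 kcal/mol equals 22.0 kcal/mol; in the conductor-like model of toluene the calculation finds 21.7 kcal/mol, and that leaves 0.3 kcal/mol, inside the margin; had nothing been added, 1.1 kcal/mol would lie between the two.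

How often such an estimate holds was counted on some computed cases of the class; for further cases it may hold less often.

On the same geometries the more reliable ωB97M-V/def2-TZVP gives this step a gas-phase barrier of 28.8 kcal/mol.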